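Six atoms carry everything that changes in `C[N:6]([CH2:7][CH:8]=[CH2:9])[C:1](c1ccccn1)=[CH2:5]`: C5, C1, N6, C7, C8 and C9, and at the transition state they form a ring of six atoms in a boat shape. Read round that ring. C5-C9 forms, joining the methylene end of the enamine to the methylene end of the allyl group. N6-C7 breaks, which frees the allyl group from nitrogen. C1-N6 rises to a double bond while C5-C1 drops to a single bond. In the allyl part C7-C8 rises to a double bond and C8-C9 drops to a single bond. The outcome is the imine `C/[N:6]=[C:1](/c1ccccn1)[CH2:5][CH2:9][CH:8]=[CH2:7]`, with the pyridyl ring still on C1 and the methyl group still on N6.

How high is the saddle point of this step? A sceptic asks back: high in which kind of energy, and counted from where? One saddle point can carry several numbers, each of them correct, and a convention has to come before any of them. Here it is: unless something else is named, an energy here is an electronic energy at ωB97M-V/def2-TZVP on geometries from B3LYP-D3(BJ)/def2-SVP in the gas phase, and a barrier is counted from the reactant at its lowest located minimum.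

What does the climb cost under that convention? The calculation finds a barrier of 43.1 kcal/mol in electronic energy above the reactant at its lowest located minimum at ωB97M-V/def2-TZVP//B3LYP-D3(BJ)/def2-SVP in the gas phase.

Is the lowest minimum of the reactant the place where the path itself begins? The path ends on the reactant side in a minimum of its own. For the same saddle point this gives a barrier of 42.0 kcal/mol in electronic energy above the minimum at the reactant end of the path at ωB97M-V/def2-TZVP//B3LYP-D3(BJ)/def2-SVP in the gas phase.

Now the kind of energy, each correction in its turn. What does the zero-point energy do? As for this correction, going from electronic energy to electronic energy with zero-point energy at B3LYP-D3(BJ)/def2-SVP in the gas phase lowers the barrier, counted from the reactant at its lowest located minimum, by 1.5 kcal/mol. With it included, the step has a barrier of 41.7 kcal/mol in electronic energy with zero-point energy above the reactant at its lowest located minimum at ωB97M-V/def2-TZVP//B3LYP-D3(BJ)/def2-SVP in the gas phase.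

The enthalpy of activation is the difference in enthalpy between the transition state and the starting point of the count, that is, electronic energy with zero-point and thermal terms on both sides. Here, going from electronic energy to enthalpy at B3LYP-D3(BJ)/def2-SVP in the gas phase lowers the barrier, counted from the reactant at its lowest located minimum, by 1.9 kcal/mol. The computed result is a barrier of 41.2 kcal/mol in enthalpy above the reactant at its lowest located minimum at ωB97M-V/def2-TZVP//B3LYP-D3(BJ)/def2-SVP in the gas phase.

What remains when the low modes are treated after Grimme? That treatment leaves a barrier of 42.4 kcal/mol in free energy (low modes after Grimme, 1 atm) above the reactant at its lowest located minimum at ωB97M-V/def2-TZVP//B3LYP-D3(BJ)/def2-SVP in the gas phase. Does the standard state matter for a step with one reactant molecule? With the same handling of the low modes, the other standard state yields a barrier of 42.4 kcal/mol in free energy (low modes after Grimme, 1 M) above the reactant at its lowest located minimum at ωB97M-V/def2-TZVP//B3LYP-D3(BJ)/def2-SVP in the gas phase.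

And the plain harmonic free energy, the number usually meant by the barrier? For that quantity, going from electronic energy to free energy (harmonic, 1 atm) at B3LYP-D3(BJ)/def2-SVP in the gas phase moves the barrier, counted from the reactant at its lowest located minimum, by 0.3 kcal/mol, which counts as about the same. The optimised structures and their frequencies lead to a barrier of 42.8 kcal/mol in free energy (harmonic, 1 atm) above the reactant at its lowest located minimum at ωB97M-V/def2-TZVP//B3LYP-D3(BJ)/def2-SVP in the gas phase.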